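Which bonds have to be made and broken, and between which labelled atoms, in `Cc1co[c:1]([N:8]=[N+:2]=[N-:6])[n:9]1>>Cc1co[c:1]2[n:8][n:2][n:6][n:9]12`? As drawn, from left to right, this step is an azide-tetrazole ring closure. The bond to be made is N9-N6, and the drawing shows no bond broken outright. C1-N9 and N8-N2, drawn double in the reactant, drop to single bonds, and C1-N8, drawn single there, rises to a double bond. The reactant is an oxazole: a five-membered ring of three carbons, one oxygen and N9, with a methyl group on the ring carbon bonded to N9. C1 stands between the ring oxygen and N9 and bears the azide chain N8, N2, N6, in which N2 carries the formal positive charge and the terminal N6 the formal negative charge. The product is a bicycle without formal charges: a tetrazole ring of C1, N8, N2, N6 and N9 fused to the oxazole ring along C1-N9. Every barrier here is an electronic energy at B3LYP-D3(BJ)/def2-SVP; every structure stays as optimised in the gas phase; a solvent model changes the energy alone; the zero of every barrier is the reactant at its lowest located minimum. For this step a barrier of 28.8 kcal/mol in the gas phase stands beside one of 28.3 kcal/mol in a conductor-like polarizable continuum model of toluene: the change of medium shifts the barrier by -0.5 kcal/mol. Looking at all 414 counted steps of this class, the median of the shifts is -0.6 kcal/mol, and -0.9 kcal/mol to -0.2 kcal/mol is the span of eight in ten; this step, itself counted, lies within that span. With a further step of the class in view, the barrier in the gas phase less 0.6 kcal/mol serves as the estimate of the one in the conductor-like model of toluene, the margin being 0.4 kcal/mol (so far does the span reach from its median); the margin is as wide as the shift scatters in the class and says nothing of a model's accuracy; at 0.4 kcal/mol the margin is over half of the median's 0.6 kcal/mol: the rule says which way the barrier shifts rather than how far. Taking this step as the case, 28.8 kcal/mol less 0.6 kcal/mol is 28.2 kcal/mol; the calculation in the conductor-like model of toluene gives 28.3 kcal/mol; the gap, 0.1 kcal/mol, lies inside the margin; the barrier in the gas phase, left as it is, lies 0.5 kcal/mol from the value computed in the conductor-like model of toluene.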